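`COC(=O)C[N+:3](=[CH2:2])[O-:7].CC(=O)N[CH:4]=[CH2:1]`

The bonds you have to make are C2-C1 and O7-C4, and you can read both off this reaction: `COC(=O)C[N+:3](=[CH2:2])[O-:7].CC(=O)N[CH:4]=[CH2:1]>>COC(=O)C[N:3]1[CH2:2][CH2:1][C@H:4](NC(C)=O)[O:7]1`. What has to break? In the drawing, nothing is lost outright: C2-N3 drops to a single bond, and C1-C4 drops to a single bond. Look at the atoms. C2 is the methylene end on N3, O7 is bonded to N3, C1 is the methylene end of the alkene, and C4 carries the acetamido group. As drawn, from left to right, this step is a 1,3-dipolar cycloaddition of a nitrone to an alkene. The product holds a five-membered ring of N3, C2, C1, C4 and O7.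

Where does the saddle point come from? It was optimised at B3LYP-D3(BJ)/def2-SVP in the gas phase, along with the minima on both sides, and every other level here is a single point on those geometries. At the saddle point the reacting atoms form a ring of five atoms, and the shape is exo, taken for the acetamido group. So you have two open questions. How high is the barrier at each level? And how far does each level stand from the geometry's own?

You need one convention before any number: unless something else is named, an energy here is an electronic energy at B3LYP-D3(BJ)/def2-SVP in the gas phase and a barrier is counted from the separated molecules. Now take the barrier: keeping the structures of the saddle point and of the minima on both sides as B3LYP-D3(BJ)/def2-SVP gave them, the barrier in electronic energy above the separated molecules in the gas phase is 2.4 kcal/mol at B3LYP-D3(BJ)/def2-SVP, 2.2 kcal/mol at B3LYP-D3(BJ)/6-31G(d), 7.9 kcal/mol at M06-2X/6-311+G(d,p), 9.8 kcal/mol at M06-2X/def2-TZVP, 2.2 kcal/mol at PBE0-D3(BJ)/def2-SVP and 6.0 kcal/mol at ωB97X-D/def2-SVP.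

What about the product side? At the geometry's own level the calculation gives a -35.6 kcal/mol reaction energy at B3LYP-D3(BJ)/def2-SVP in the gas phase, in electronic energy, between the separate, relaxed molecules of the two sides. Change the basis set and you get a -38.9 kcal/mol reaction energy at B3LYP-D3(BJ)/6-31G(d)//B3LYP-D3(BJ)/def2-SVP in the gas phase, in electronic energy, between the separate, relaxed molecules of the two sides. The next two levels give a -40.5 kcal/mol reaction energy at M06-2X/6-311+G(d,p)//B3LYP-D3(BJ)/def2-SVP in the gas phase, in electronic energy, between the separate, relaxed molecules of the two sides and a -38.4 kcal/mol reaction energy at M06-2X/def2-TZVP//B3LYP-D3(BJ)/def2-SVP in the gas phase, in electronic energy, between the separate, relaxed molecules of the two sides. For the remaining pair you read a -42.7 kcal/mol reaction energy at PBE0-D3(BJ)/def2-SVP//B3LYP-D3(BJ)/def2-SVP in the gas phase, in electronic energy, between the separate, relaxed molecules of the two sides and a -42.6 kcal/mol reaction energy at ωB97X-D/def2-SVP//B3LYP-D3(BJ)/def2-SVP in the gas phase, in electronic energy, between the separate, relaxed molecules of the two sides.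

Back to the barrier, then, and to the second question, taking the levels in the same order. Begin with the level that keeps the name of the geometry's own: set against B3LYP-D3(BJ)/def2-SVP, B3LYP-D3(BJ)/6-31G(d)//B3LYP-D3(BJ)/def2-SVP moves the barrier, counted from the separated molecules, by 0.2 kcal/mol: the two values count as about the same; both barriers are in electronic energy in the gas phase. What do you get for the next pair, one basis set after the other? Here is the one: set against B3LYP-D3(BJ)/def2-SVP, M06-2X/6-311+G(d,p)//B3LYP-D3(BJ)/def2-SVP raises the barrier, counted from the separated molecules, by 5.5 kcal/mol; both barriers are in electronic energy in the gas phase. And here is the other: set against B3LYP-D3(BJ)/def2-SVP, M06-2X/def2-TZVP//B3LYP-D3(BJ)/def2-SVP raises the barrier, counted from the separated molecules, by 7.4 kcal/mol; both barriers are in electronic energy in the gas phase. Two levels remain. Take this one: set against B3LYP-D3(BJ)/def2-SVP, PBE0-D3(BJ)/def2-SVP//B3LYP-D3(BJ)/def2-SVP moves the barrier, counted from the separated molecules, by 0.2 kcal/mol: the two values count as about the same; both barriers are in electronic energy in the gas phase. And for the last of them, set against B3LYP-D3(BJ)/def2-SVP, ωB97X-D/def2-SVP//B3LYP-D3(BJ)/def2-SVP raises the barrier, counted from the separated molecules, by 3.6 kcal/mol; both barriers are in electronic energy in the gas phase.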